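`C[S@@:3](=[N:7]S(=O)(=O)C(F)F)[C:1](C)(C)[CH3:2]`

A tert-butyl group and a nitrogen bearing a difluoromethylsulfonyl group sit on sulfur S3 of the reactant `C[S@@](=NS(=O)(=O)C(F)F)C(C)(C)C`, beside a methyl group. The reaction as drawn is `C[S@@:3](=[N:7]S(=O)(=O)C(F)F)[C:1](C)(C)[CH3:2]>>C[S:3][NH:7]S(=O)(=O)C(F)F.C[C:1](C)=[CH2:2]`. The step drawn here, read from left to right, is a syn elimination of a sulfilimine over five centres, the nitrogen taking the beta hydrogen, giving an alkene and a sulfenamide. The left side is a single molecule, the sulfilimine, whose sulfur S3 is drawn with a defined configuration. The molecule holds two sulfur atoms: S3 is the labelled one, and the sulfonyl sulfur is a separate atom bound to N7. C1 is the quaternary carbon of the tert-butyl group, bound to S3. C2 is one of the three methyl carbons on C1, which are alike as drawn, and H2 is one of the three hydrogens on C2. N7 bears no hydrogen on the left. The right side holds two molecules. One is the sulfenamide `C[S:3][NH:7]S(=O)(=O)C(F)F`, in which N7 carries the former H2. The other is the alkene `[CH2:2]=[C:1](C)C`, isobutene, with C2 as its methylene end. The N7-H2 bond is new on the product side. The C2-H2 bond and the C1-S3 bond are gone. C1-C2 rises to a double bond. The link between sulfur and nitrogen is drawn double in the sulfilimine and single in the sulfenamide. S3 is drawn with no configuration in the sulfenamide. A reaction energy here is the product side's energy less the reactant side's, taken between the separate, relaxed molecules of the two sides; the level is B3LYP-D3(BJ)/def2-SVP in the gas phase, for geometries and harmonic frequencies too; throughout this class one molecule becomes two; 298.15 K, every species an ideal gas at 1 atm. A correction of -15.7 kcal/mol leads from this step's reaction energy of 2.8 kcal/mol in electronic energy to -12.9 kcal/mol in free energy. -13.8 kcal/mol is the entropy term by itself: splitting one molecule into two trades vibration for translation and rotation; the remaining -1.9 kcal/mol of the correction comes from zero-point energy and thermal enthalpy. Whatever the class, over 8,144 computed steps in which one molecule becomes two, the largest with 24 non-hydrogen atoms, the corrections have their median at -15.1 kcal/mol; -17.1 kcal/mol to -13.3 kcal/mol holds four in five; where no class is known, take 15.1 kcal/mol off the electronic reaction energy and keep a margin of 2.0 kcal/mol. The margin is too narrow for some kinds of splitting, though, which take off about 18 kcal/mol. Counting this class alone, 39 steps give a median correction of -14.2 kcal/mol, four in five between -15.4 kcal/mol and -13.5 kcal/mol; this step's own correction lies under that range. On a further step of the class the estimate of the reaction energy in free energy is its electronic reaction energy less 14.2 kcal/mol, give or take 1.2 kcal/mol, as far as that range reaches from the median; what the margin covers is the correction's spread, not the error of a reaction energy. For this step the count of molecules alone leads to -12.3 kcal/mol, the calculation to -12.9 kcal/mol: a gap of 0.6 kcal/mol, inside the count's margin of 2.0 kcal/mol. The class's rule, worked likewise: 2.8 kcal/mol less 14.2 kcal/mol gives -11.4 kcal/mol, 1.5 kcal/mol from the computed -12.9 kcal/mol, outside the class's margin of 1.2 kcal/mol; on this step the rule by the count of molecules is the closer of the two.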